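At the saddle point of this step, has the new carbon-sulfur bond got further than the breaking oxygen-hydrogen bond, and what does reaching that point cost?

The step as drawn: `c1coc(C[C:1]#[CH:9])n1.C[S:6][OH:3]>>C[S@:6](/[CH:9]=[CH:1]/Cc1ncco1)=[O:3]`. The step drawn here, read from left to right, is a syn addition of a sulfenic acid to an alkyne over five centres, giving the vinyl sulfoxide. Partner A is `[CH:9]#[C:1]Cc1ncco1`, which bears C1 and C9, and partner B is `C[S:6][OH:3]`, which bears O3, S6 and H3.

Reading the structures: partner A ends in a five-membered ring with one oxygen and one nitrogen. A methylene links that ring to C1, and C9 is the terminal carbon, which keeps its own hydrogen. In partner B, S6 carries a methyl group and O3, and O3 carries H3. Two bonds form, C1-H3 and C9-S6, and one breaks, O3-H3. C1-C9 is drawn triple on the left and double on the right, and O3-S6 goes from single to double. In the product, S6 sits on C9, the former H3 sits on C1, and O3 stays on S6.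

Does anything lie between the two sides? The path runs in one stage, and the saddle point has a single imaginary frequency of 714i cm-1. The optimised structure there has 1.48 Å for C1-H3 and 2.33 Å for C9-S6 and 1.14 Å for O3-H3 at the transition state.

How far has each bond come? By bond order is meant the Wiberg bond order in the IAO basis, by charge the IAO charge, at B3LYP-D3(BJ)/def2-SVP. C9-S6 has covered 48% of the way to its product bond order at the transition state, and C1-H3 has covered 36% of the way to its product bond order. For the bond that breaks, O3-H3 has covered 30% of the way to its product bond order. That settles the opening comparison: at the transition state, C9-S6 is further along than O3-H3. Where does the saddle point lie between the two ends? The transition state is early, and on average the three forming and breaking bonds stand at 38% of their change in bond order at the transition state.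

Which frontier pairing has the narrower gap? The gap from the HOMO of partner A to the LUMO of partner B at B3LYP-D3(BJ)/def2-SVP, 6.8 eV, is larger than the gap from the HOMO of partner B to the LUMO of partner A at B3LYP-D3(BJ)/def2-SVP, 5.9 eV. And the sulfur atom? S6 carries a charge of 0.32 e on S6 at the reactant end of the path and then a charge of 0.64 e on S6 at the transition state.

Now the cost. The level is ωB97M-V/def2-TZVP//B3LYP-D3(BJ)/def2-SVP in the gas phase, the energies are given in electronic energy and a barrier is counted from the separated molecules, unless something else is named. In the calculation, the barrier in electronic energy above the separated molecules in the gas phase, always with the saddle point and the minima on both sides as optimised at B3LYP-D3(BJ)/def2-SVP, comes to 8.6 kcal/mol at B3LYP-D3(BJ)/def2-SVP, 9.3 kcal/mol at B3LYP-D3(BJ)/6-31G(d), 15.3 kcal/mol at M06-2X/def2-TZVP, 17.6 kcal/mol at ωB97X-D/6-311+G(d,p) and 14.8 kcal/mol at ωB97M-V/def2-TZVP.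

What does it take to bend each partner into shape, and what comes back from their contact? The 20.3 kcal/mol of electronic energy to distort partner A, the 16.8 kcal/mol of electronic energy to distort partner B and the electronic interaction energy of -28.5 kcal/mol between them add up to the barrier of 8.6 kcal/mol in electronic energy above the separated molecules at B3LYP-D3(BJ)/def2-SVP in the gas phase.

Where does the step end? For the whole step, the calculation has a reaction energy that comes to -32.2 kcal/mol between the separate, relaxed molecules of the two sides, in electronic energy at ωB97M-V/def2-TZVP//B3LYP-D3(BJ)/def2-SVP in the gas phase.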